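For the step `N[C:1](=O)[O:7]O.C[CH:4]=[CH2:2]>>C[C@H:4]([O:7]O)[CH2:2][C:1](N)=O`, the question is how high the barrier stands, how long the changing bonds are at the transition state, and where on the path that transition state lies.

On seeing the structures the forecaster thought of a concerted four-centre addition across the double bond. As drawn, C2-C1 and C4-O7 form, C1-O7 breaks, and the double bond C4-C2 drops to a single bond. C4 carries the methyl group and C2 is the terminal methylene end. C1 carries the amide nitrogen and the carbonyl oxygen, and O7 carries a further oxygen that stays on it in the product. Partner A is `N[C:1](=O)[O:7]O`, which bears C1 and O7, and partner B is `[CH2:2]=[CH:4]C`, which bears C2 and C4.

The forecaster reasoned that a cyclic geometry of four atoms would be poorly suited to a smooth flow of electrons. The forecaster expected some relief from polarity. The methyl group should make C4 the better site for positive character. O7 with its lone pairs should be the natural partner for C4, and the electrophilic C1 should pair with the nucleophilic end C2. The forecaster thought that the amide nitrogen would make the bond from C1 to O7 somewhat harder to loosen. The forecaster also thought, mistakenly, that this bond would be intrinsically weak; the weak bond in partner A is the O-O bond, which does not break here. The forecaster concluded that the four-centre transfer would stay costly even with this relief. For the geometry, the forecaster expected C1-O7 to be stretched past its normal length but still unsevered, and expected C4-O7 to be a partially made bond. The forecaster judged that the transition state would be central between the complex and the product.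

What does the saddle point look like? The optimised structure has a single imaginary frequency of 636i cm-1, and the path runs in one stage. Of the stretching of the three forming and breaking bonds in the imaginary mode, C2-C1 makes up 68%.

How long are the bonds there? For the bond that breaks, the path has C1-O7 measuring 1.36 Å at the reactant end of the path and C1-O7 measuring 1.63 Å at the transition state. The forecast of 1.95 Å for C1-O7 came out 0.32 Å too long. On the forming side at oxygen, the calculation has C4-O7 measuring 2.01 Å and C4-O7 measuring 1.42 Å at the product end of the path. The blind forecast of 2.05 Å for C4-O7 at the transition state came out 0.04 Å too long, which counts as a hit. Setting the two bonds at O7 side by side, C1-O7 at the transition state, 1.63 Å, is shorter than C4-O7, 2.01 Å. The new carbon-carbon bond shows C2-C1 measuring 1.93 Å at the transition state and C2-C1 measuring 1.52 Å at the product end of the path.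

Now the energy of the step. Energies are given in electronic energy at ωB97M-V/def2-TZVP//B3LYP-D3(BJ)/def2-SVP in the gas phase, unless something else is named, and a barrier is counted from the complex of the two partners. For the whole step the calculation gives a reaction energy of -13.2 kcal/mol in electronic energy between the minima at the two ends of the path at ωB97M-V/def2-TZVP//B3LYP-D3(BJ)/def2-SVP in the gas phase. The climb to the saddle point comes out as a 57.4 kcal/mol barrier in electronic energy above the complex of the two partners at ωB97M-V/def2-TZVP//B3LYP-D3(BJ)/def2-SVP in the gas phase. The blind forecast of 43.0 kcal/mol for the barrier in electronic energy above the complex of the two partners at ωB97M-V/def2-TZVP//B3LYP-D3(BJ)/def2-SVP in the gas phase came out 14.4 kcal/mol too low.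

Which way does charge run between the two molecules? Partner B offers the HOMO of partner B at -7.0 eV at B3LYP-D3(BJ)/def2-SVP, and partner A offers the LUMO of partner A at 0.3 eV at B3LYP-D3(BJ)/def2-SVP. Of the two possible pairings, the gap from the HOMO of partner A to the LUMO of partner B at B3LYP-D3(BJ)/def2-SVP, 7.8 eV, is larger than the gap from the HOMO of partner B to the LUMO of partner A at B3LYP-D3(BJ)/def2-SVP, 7.3 eV. By bond order is meant the Wiberg bond order in the IAO basis, by charge the IAO charge, at B3LYP-D3(BJ)/def2-SVP. Across the two partners, partner A has taken up 0.23 e of charge at the transition state.

How far has each bond come? The saddle point has C2-C1 with a bond order of 0.47 at the transition state and C4-O7 with a bond order of 0.32. The breaking bond stands with C1-O7 with a bond order of 0.61, and the old double bond with C4-C2 with a bond order of 1.35. In terms of progress, C2-C1 has covered 48% of the way to its product bond order, C4-O7 has covered 33% of the way to its product bond order, and C1-O7 has covered 41% of the way to its product bond order. Of the two new bonds, at the transition state, C4-O7 is less advanced than C2-C1. The three forming and breaking bonds have made 41% of their change in bond order on average at the transition state. As for the place of the transition state on the path, the blind forecast that the transition state would be central holds: the saddle point is central.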